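The question: how high is the barrier of the step `CC[N+:9](=[CH2:6])[O-:8].CCC(=O)/[CH:2]=[CH:5]/C>>CCC(=O)[C@@H:2]1[CH2:6][N:9](CC)[O:8][C@H:5]1C`, and what does that number depend on?

On the left, the methylene end C6 is joined by a double bond to N9. N9 carries an ethyl group and O8, with the positive formal charge on N9 and the negative one on O8. In the other molecule, C2 and C5 share a double bond, C2 carries the propanoyl group and C5 carries a methyl group. C6-C2 and O8-C5 are the new bonds, and they close a five-membered ring of C2, C6, N9, O8 and C5. C2-C5 drops to a single bond, and C6-N9 drops to a single bond. The step drawn here, read from left to right, is a 1,3-dipolar cycloaddition of a nitrone to an alkene. The saddle point in question has the exo shape, with the propanoyl carbonyl group s-trans to the C2-C5 double bond.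

The forecaster reasoned that both partners would have to distort and that the conjugation of the carbonyl with the alkene would be partly sacrificed. The forecaster expected the two substituents on the double bond to put the barrier above that of a plain alkene. It expected the acyl group to lower the barrier again. For the reaction energy, the forecaster reasoned that two sigma bonds in place of a pi bond and the formal dipole would make the step downhill. It expected the new ring, the lost conjugation and the load of three ring substituents to temper that.

A barrier needs a stated convention. Unless something else is named, an energy here is an electronic energy at ωB97M-V/def2-TZVP on geometries from B3LYP-D3(BJ)/def2-SVP in the gas phase and a barrier is counted from the separated molecules. The calculation gives the step a barrier of 10.7 kcal/mol above the separated molecules, in electronic energy at ωB97M-V/def2-TZVP//B3LYP-D3(BJ)/def2-SVP in the gas phase. On the height of the saddle point, the blind forecast of 14.0 kcal/mol for the barrier in electronic energy above the separated molecules at ωB97M-V/def2-TZVP//B3LYP-D3(BJ)/def2-SVP in the gas phase lies 3.3 kcal/mol over the calculated value.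

The level of theory is the first thing to vary. Level after level on the same structures (the saddle point and the minima on both sides, from B3LYP-D3(BJ)/def2-SVP), the barrier in electronic energy above the separated molecules in the gas phase reads 6.6 kcal/mol at B3LYP-D3(BJ)/def2-SVP, 10.8 kcal/mol at B3LYP-D3(BJ)/def2-TZVP, 9.3 kcal/mol at M06-2X/6-311+G(d,p), 12.5 kcal/mol at ωB97X-D/def2-TZVP and 10.7 kcal/mol at ωB97M-V/def2-TZVP. Each level can then be set against the level of the geometry. From B3LYP-D3(BJ)/def2-SVP to B3LYP-D3(BJ)/def2-TZVP//B3LYP-D3(BJ)/def2-SVP the barrier, counted from the separated molecules, rises by 4.2 kcal/mol; both barriers are in electronic energy in the gas phase. In the same way, from B3LYP-D3(BJ)/def2-SVP to M06-2X/6-311+G(d,p)//B3LYP-D3(BJ)/def2-SVP the barrier, counted from the separated molecules, rises by 2.7 kcal/mol; both barriers are in electronic energy in the gas phase. Likewise, from B3LYP-D3(BJ)/def2-SVP to ωB97X-D/def2-TZVP//B3LYP-D3(BJ)/def2-SVP the barrier, counted from the separated molecules, rises by 5.9 kcal/mol; both barriers are in electronic energy in the gas phase.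

At B3LYP-D3(BJ)/def2-SVP, in electronic energy, a conductor-like polarizable continuum model of acetonitrile in place of the gas phase raises the barrier, counted from the separated molecules, by 2.2 kcal/mol. Next, at B3LYP-D3(BJ)/def2-SVP, in electronic energy, the SMD (solvation model based on density) continuum model of acetonitrile in place of the gas phase raises the barrier, counted from the separated molecules, by 1.7 kcal/mol. Then, at B3LYP-D3(BJ)/def2-SVP, in electronic energy, a conductor-like polarizable continuum model of toluene in place of the gas phase raises the barrier, counted from the separated molecules, by 1.1 kcal/mol. Finally, at B3LYP-D3(BJ)/def2-SVP, in electronic energy, the SMD (solvation model based on density) continuum model of toluene in place of the gas phase raises the barrier, counted from the separated molecules, by 1.5 kcal/mol.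

That leaves the place where the step leads. The step has a -23.7 kcal/mol reaction energy between the minima at the two ends of the path, in electronic energy at ωB97M-V/def2-TZVP//B3LYP-D3(BJ)/def2-SVP in the gas phase. The path shows a -17.1 kcal/mol reaction energy between the minima at the two ends of the path, in electronic energy at B3LYP-D3(BJ)/def2-SVP in the gas phase. The calculation records a -33.1 kcal/mol reaction energy between the separate, relaxed molecules of the two sides, in electronic energy at ωB97M-V/def2-TZVP//B3LYP-D3(BJ)/def2-SVP in the gas phase. The blind forecast of -31.0 kcal/mol for the reaction energy in electronic energy between the separate, relaxed molecules of the two sides at ωB97M-V/def2-TZVP//B3LYP-D3(BJ)/def2-SVP in the gas phase lies 2.1 kcal/mol over the calculated value.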